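Two bonds have to change in `C=[N:9]/C=[C:5](/C)[CH2:6]C`: C6-N9 forms and C6-C5 breaks. C6 is the methylene carbon of the ethyl group, and in the reactant it is bonded to the alkene carbon C5. N9 is the imine nitrogen, joined to C5 through one alkene carbon in between.

What does the shift leave on each side? The product `C=[N+:9](/C=[C-:5]/C)[CH2:6]C` carries the ethyl group on N9, which is now drawn with a positive formal charge. C5 has given up a substituent and is drawn with a negative formal charge. The whole reaction is `C=[N:9]/C=[C:5](/C)[CH2:6]C>>C=[N+:9](/C=[C-:5]/C)[CH2:6]C`.

What shape must the saddle point take? C6 leaves C5 and arrives at N9, and the carbon between C5 and N9 stays in place, so the reacting atoms form a ring of four atoms at the saddle point.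

How high is the climb over this ring? A convention comes before any value: energies are given in electronic energy at B3LYP-D3(BJ)/def2-SVP in the gas phase, unless something else is named, and a barrier is counted from the minimum at the reactant end of the path. For the level at which the geometries were optimised, the calculation gives a barrier in electronic energy above the minimum at the reactant end of the path at B3LYP-D3(BJ)/def2-SVP in the gas phase that comes to 102.6 kcal/mol. The product end of the path is reached with a 65.2 kcal/mol reaction energy in electronic energy between the minima at the two ends of the path at B3LYP-D3(BJ)/def2-SVP in the gas phase.

What remains when the dispersion term is taken away? The single points give a barrier in electronic energy above the minimum at the reactant end of the path at B3LYP/def2-SVP//B3LYP-D3(BJ)/def2-SVP in the gas phase that comes to 102.8 kcal/mol. According to the calculation, at B3LYP-D3(BJ)/def2-SVP, in electronic energy, the D3(BJ) dispersion term moves the barrier, counted from the minimum at the reactant end of the path, by 0.2 kcal/mol, which counts as about the same. For the two minima, the same single points give a 65.2 kcal/mol reaction energy in electronic energy between the minima at the two ends of the path at B3LYP/def2-SVP//B3LYP-D3(BJ)/def2-SVP in the gas phase.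

What does the third level make of the same structures? The calculation gives a barrier in electronic energy above the minimum at the reactant end of the path at ωB97M-V/def2-TZVP//B3LYP-D3(BJ)/def2-SVP in the gas phase that comes to 108.2 kcal/mol. Between the two minima it finds a 66.3 kcal/mol reaction energy in electronic energy between the minima at the two ends of the path at ωB97M-V/def2-TZVP//B3LYP-D3(BJ)/def2-SVP in the gas phase. How does this barrier stand against that of the geometry's own level? By the calculation, in electronic energy in the gas phase, the change from B3LYP-D3(BJ)/def2-SVP to ωB97M-V/def2-TZVP//B3LYP-D3(BJ)/def2-SVP raises the barrier, counted from the minimum at the reactant end of the path, by 5.6 kcal/mol.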